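Here is the molecule we talked about: `[OH:4][c:3]1[c:10](-[c:8]2[c:1]([C:5]#N)c(N)nc([cH:6]2)-c2cccc(c2)NS(=O)(C)=O)[cH:7]ccc1OC`

Start at the sulfonamide end, with a methyl group on a sulfonyl group. The nitrogen of that sulfonyl group carries a hydrogen and sits on a benzene ring. That ring hangs by a single bond from a pyridine ring, on a carbon beside the ring nitrogen. Go round the pyridine from that nitrogen the other way and you meet a carbon with an amino group, then C1 with its cyano group, whose carbon is C5, and then C8. From C8 the bond to C10 leads out to another benzene ring, which holds a hydroxy group on C3 and a methoxy group on the next carbon along.

Both geometries and energies rest on OrbMol v2 (a neural network potential). The moving part is C8-C10, with the pyridine at one end and the phenol ring at the other. What happens here is a rotation about the bond between two aromatic rings, through the flat form. Of the four atoms beside the axis, C1 bears a cyano group, C6 bears a hydrogen, C3 bears a hydroxy group and C7 bears a hydrogen.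

That leaves some questions open. Which atoms line up when the rings pass through the flat form, and how near do they come on each edge? What happens to the bond and the angle at the axis? What does the turn cost, and do the start and end sit level?

Take the shape first. In the flat form C1 lines up with C7, and C6 with C3. In the form it leaves the twist of one ring against the other is about 50°, at the transition state 1°, in the form it reaches about 50°, and at the saddle point the dihedral angle C1-C8-C10-C3 comes to -179°.

Now look along each edge. On the edge where C1 faces C7, the closest contact at the saddle point is C5···H7 at 2.09 Å. Where C6 passes C3, H6···O4 closes to 1.97 Å at the saddle point.

The frame around the axis comes next. At the transition state the angle C8-C10-C3 comes to 123°; it is 121° in the form it leaves and 121° in the form it reaches. C8-C10 stands at 1.50 Å in the transition structure, against 1.48 Å in the form it leaves and 1.48 Å in the form it reaches.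

The potential was fitted to ωB97M-V with def2-TZVPD. With that said, on to the energies. Gas-phase electronic energy is meant, measured from the starting minimum. The turn has a barrier of 7.2 kcal/mol. The barrier comes from one initial conformer. End minus start comes to 0.5 kcal/mol, and the two count as level. The passage with C1 facing C3 was not computed.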